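Notes on one step, starting from the drawing: `C/[N+:1]([O-:5])=[CH:2]/c1ccc(Cl)cc1.C[C:3]#[C:6]C(F)F>>C[N:1]1[O:5][C:3](C)=[C:6](C(F)F)[C@H:2]1c1ccc(Cl)cc1`. C2 carries a hydrogen and a para-chlorophenyl ring and is double-bonded to N1. N1 carries a methyl group and O5, with a formal plus charge on N1 and a formal minus charge on O5. In the alkyne, C3 carries a methyl group, C6 carries a difluoromethyl group, and a triple bond joins C3 and C6.

As drawn, from left to right, this step is a 1,3-dipolar cycloaddition of a nitrone to an alkyne.

Two bonds form, C2-C6 and O5-C3, and the product has a five-membered ring of N1, O5, C3, C6 and C2. C2-N1 drops to a single bond. In the product a double bond joins C3 and C6, and each still carries its own group.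

The forecaster reasoned that the linear alkyne had to bend at both carbons at a cost in energy. It assumed that an internal alkyne would be somewhat less reactive than a terminal one. It expected the difluoromethyl group to pull the barrier down a bit, and it expected the methyl group on C3 to push it slightly up. It also expected the stabilisation of the complex to be paid back on the way to the saddle point. The forecaster reasoned that a pi bond of the triple bond was weak relative to the new bonds. The step should therefore be strongly exothermic. It expected the loss of conjugation between the nitrone and the aryl ring to reduce the gain.

Unless something else is named, an energy here is an electronic energy at ωB97M-V/def2-TZVP on geometries from B3LYP-D3(BJ)/def2-SVP in the gas phase and a barrier is counted from the complex of the two partners. At the transition state the reacting atoms form a ring of five atoms. The climb to it comes out as a 19.3 kcal/mol barrier at ωB97M-V/def2-TZVP//B3LYP-D3(BJ)/def2-SVP in the gas phase, in electronic energy, above the complex of the two partners. The blind forecast of 19.0 kcal/mol for the barrier in electronic energy above the complex of the two partners at ωB97M-V/def2-TZVP//B3LYP-D3(BJ)/def2-SVP in the gas phase lies 0.3 kcal/mol under the calculated value and counts as a hit.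

Now the level of theory. On the geometries optimised at B3LYP-D3(BJ)/def2-SVP, the saddle point's and those of the minima on both sides, the barrier in electronic energy above the complex of the two partners in the gas phase comes to 17.8 kcal/mol at B3LYP-D3(BJ)/def2-SVP, 16.9 kcal/mol at B3LYP-D3(BJ)/6-31G(d), 17.8 kcal/mol at M06-2X/6-31G(d), 22.2 kcal/mol at ωB97X-D/def2-TZVP and 19.3 kcal/mol at ωB97M-V/def2-TZVP. Keeping the functional and changing the basis set comes next: set against B3LYP-D3(BJ)/def2-SVP, B3LYP-D3(BJ)/6-31G(d)//B3LYP-D3(BJ)/def2-SVP moves the barrier, counted from the complex of the two partners, by 0.9 kcal/mol: the two values count as about the same; both barriers are in electronic energy in the gas phase. The next two comparisons change functional and basis set alike. Set against B3LYP-D3(BJ)/def2-SVP, M06-2X/6-31G(d)//B3LYP-D3(BJ)/def2-SVP moves the barrier, counted from the complex of the two partners, by 0.0 kcal/mol: the two values count as about the same; both barriers are in electronic energy in the gas phase. Set against B3LYP-D3(BJ)/def2-SVP, ωB97X-D/def2-TZVP//B3LYP-D3(BJ)/def2-SVP raises the barrier, counted from the complex of the two partners, by 4.4 kcal/mol; both barriers are in electronic energy in the gas phase.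

Solvent comes last, with two continuum models for each of two solvents. The barrier, counted from the complex of the two partners, rises by 1.5 kcal/mol on the way from the gas phase into a conductor-like polarizable continuum model of acetonitrile, at B3LYP-D3(BJ)/def2-SVP, in electronic energy; likewise, the barrier, counted from the complex of the two partners, rises by 1.4 kcal/mol on the way from the gas phase into the SMD (solvation model based on density) continuum model of acetonitrile, at B3LYP-D3(BJ)/def2-SVP, in electronic energy. The barrier, counted from the complex of the two partners, moves by 0.8 kcal/mol on the way from the gas phase into a conductor-like polarizable continuum model of toluene, at B3LYP-D3(BJ)/def2-SVP, in electronic energy: the two values count as about the same. In the second model, the barrier, counted from the complex of the two partners, moves by 0.8 kcal/mol on the way from the gas phase into the SMD (solvation model based on density) continuum model of toluene, at B3LYP-D3(BJ)/def2-SVP, in electronic energy: the two values count as about the same.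

Last, where the step leads. The step ends on a -43.1 kcal/mol reaction energy at ωB97M-V/def2-TZVP//B3LYP-D3(BJ)/def2-SVP in the gas phase, in electronic energy, between the minima at the two ends of the path. It also shows a -37.6 kcal/mol reaction energy at B3LYP-D3(BJ)/def2-SVP in the gas phase, in electronic energy, between the minima at the two ends of the path. The blind forecast of -41.0 kcal/mol for the reaction energy in electronic energy between the minima at the two ends of the path at ωB97M-V/def2-TZVP//B3LYP-D3(BJ)/def2-SVP in the gas phase lies 2.1 kcal/mol over the calculated value.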